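What are the barrier and the lengths of the two changing bonds at the transition state for `C(C)(c1cc2[c:3](c(C(C)C)c(=O)n(c2cc1)CC(C)C)[O-:6])C.[CH3:5][Br:7]>>C(c1[c:3]([O:6][CH3:5])c2cc(C(C)C)ccc2n(CC(C)C)c1=O)(C)C.[Br-:7]`?

The forecaster could see the structures, the bonds that change and the question; it could see no number of the calculation. As drawn, the step is a displacement of halide from an alkyl halide by an aryloxide.

The substrate has two fused six-membered rings. The ring nitrogen bears an isobutyl group and has a carbonyl group next to it. An isopropyl group stands on the ring carbon beside C3, and a second isopropyl group stands on the benzene ring. C3 bears O6, which carries the formal negative charge. In the bromomethane C5 is bonded to Br7. In the product O6 is bonded to C5 and Br7 is bromide, so O6-C5 forms and C5-Br7 breaks.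

The forecaster pictured O6 attacking C5 from the back in one step with Br7 leaving. It reasoned that the charge on O6 would be spread into the rings and the carbonyl group. The forecaster thought this would make O6 a weak oxygen nucleophile. The forecaster expected a step close to thermoneutral because bromide would also be a stabilized anion. It expected a barrier above that of a simple alkoxide. The forecaster judged that the small methyl group would meet only slight hindrance from the isopropyl group beside C3. The forecaster reasoned that a near-thermoneutral step should have a fairly central transition state. It guessed one value for the barrier and one length each for O6-C5 and C5-Br7.

The answer comes from the calculation. The neural network potential OrbMol v2 provided geometries and energies. Energies are gas-phase free energy (low modes treated after Grimme, 1 atm and 298 K), measured from the complex of the two partners, except where stated.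

This step has a barrier that comes to 17.8 kcal/mol. The blind guess of 15.0 kcal/mol for the barrier was 2.8 kcal/mol too low. The path was traced from one initial conformer.

Next come the bonds. GFN2-xTB provided charges and Wiberg bond orders. The calculation yields O6-C5 with a bond order of 0.35 at the saddle point and C5-Br7 with a bond order of 0.54, with C3-O6 with a bond order of 1.32. As for the two partners, the substrate has given up charge at the saddle point, and the bromomethane has taken up charge at the saddle point.

For the new bond the optimised structures have O6-C5 measuring 1.45 Å at the product end and O6-C5 at 2.00 Å at the saddle. The forecast of 2.00 Å for O6-C5 came out right to the printed digit.

For the bond that breaks they have C5-Br7 of length 1.96 Å at the start of the path and C5-Br7 at 2.40 Å at the saddle. The forecast of 2.31 Å for C5-Br7 was 0.09 Å too short. The potential imitates ωB97M-V with def2-TZVPD.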